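`FC(F)(F)[C:7]([CH:2]=[CH2:4])=[CH2:6].COC(=O)[C:9](Br)=[CH2:1]`

Notes to self, for later. Ring of reacting atoms at the saddle point: six atoms, C4, C2, C7, C6, C1 and C9, in an exo arrangement, with the ester carbonyl s-cis to the reacting double bond beside it.

Start with the partners. In `[CH2:4]=[CH:2][C:7](=[CH2:6])C(F)(F)F` the trifluoromethyl group stands on C7, which also carries the methylene end C6 and is joined to C2, and C2 carries the methylene end C4. In `[CH2:1]=[C:9](Br)C(=O)OC` C9 holds the bromine and the ester group, and its double bond runs to the methylene carbon C1. Two bonds form: C4-C9 forms, and C6-C1 forms. C2-C7 rises to a double bond. C4-C2 drops to a single bond, C7-C6 drops to a single bond, and C9-C1 drops to a single bond. Reading the product off that list gives a six-membered carbocycle, with bromine and the ester group both on C9 and the trifluoromethyl group on the new alkene carbon C7.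

As drawn, from left to right, this step is a Diels-Alder reaction.

The saddle point and the minima on both sides were optimised at B3LYP-D3(BJ)/def2-SVP. The other two levels are single points on those geometries. What does each of them do to the barrier, and how high is the barrier at each one? Convention for these notes: energies are given in electronic energy at B3LYP-D3(BJ)/def2-SVP in the gas phase, unless something else is named, and a barrier is counted from the separated molecules.

Shifts come before barriers, starting with the Minnesota level. Set against B3LYP-D3(BJ)/def2-SVP, M06-2X/def2-TZVP//B3LYP-D3(BJ)/def2-SVP raises the barrier, counted from the separated molecules, by 7.0 kcal/mol, both in electronic energy in the gas phase. Now the second single-point level. Set against B3LYP-D3(BJ)/def2-SVP, PBE0-D3(BJ)/def2-TZVP//B3LYP-D3(BJ)/def2-SVP raises the barrier, counted from the separated molecules, by 1.3 kcal/mol, both in electronic energy in the gas phase.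

Now the barriers themselves, in the same order. With the saddle point and the minima on both sides kept as optimised at B3LYP-D3(BJ)/def2-SVP, the barrier in electronic energy above the separated molecules in the gas phase comes to 8.8 kcal/mol at B3LYP-D3(BJ)/def2-SVP, 15.8 kcal/mol at M06-2X/def2-TZVP and 10.1 kcal/mol at PBE0-D3(BJ)/def2-TZVP.

What about the two ends of the step, reactants against product? For `COC(=O)[C@]1(Br)CC=C(C(F)(F)F)CC1` the calculation arrives at a -53.2 kcal/mol reaction energy in electronic energy between the separate, relaxed molecules of the two sides at B3LYP-D3(BJ)/def2-SVP in the gas phase. Next comes a -50.8 kcal/mol reaction energy in electronic energy between the separate, relaxed molecules of the two sides at M06-2X/def2-TZVP//B3LYP-D3(BJ)/def2-SVP in the gas phase. The remaining entry is a -56.2 kcal/mol reaction energy in electronic energy between the separate, relaxed molecules of the two sides at PBE0-D3(BJ)/def2-TZVP//B3LYP-D3(BJ)/def2-SVP in the gas phase.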